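`CN(C)[C@H]1[C@H](C=O)[C@@H:2]2[C:6](=O)[O:1][C@H:5]1[CH:3]=[CH:7]2`

The bonds to settle are C2-C6 and C5-O1, in the reaction `CN(C)[C@H]1[C@H](C=O)[C@@H:2]2[C:6](=O)[O:1][C@H:5]1[CH:3]=[CH:7]2>>O=[C:6]=[O:1].CN(C)[C@H]1[C@H](C=O)[CH:2]=[CH:7][CH:3]=[CH:5]1`. As drawn, from left to right, this step is a retro-Diels-Alder loss of carbon dioxide from the bicyclic adduct of a 2-pyrone and an alkene.

The reactant `CN(C)[C@H]1[C@H](C=O)[C@H:2]2[CH:7]=[CH:3][C@@H:5]1[O:1][C:6]2=O` is a six-membered carbon ring spanned by a two-atom lactone bridge. That bridge runs from C2 through the carbonyl carbon C6 and the ester oxygen O1 to C5, and C3 and C7 carry the one carbon-carbon double bond of the ring. Two molecules stand on the product side: carbon dioxide `O=[C:6]=[O:1]`, made of C6, O1 and the carbonyl oxygen on C6, and the cyclohexadiene `CN(C)[C@@H]1[CH:5]=[CH:3][CH:7]=[CH:2][C@H]1C=O`. C2-C6 breaks, and C5-O1 breaks in the same step. No sigma bond joins two atoms that were apart in the reactant; what is new on the product side are double bonds. C2-C7 rises to a double bond, C3-C5 rises to a double bond, and C7-C3 drops to a single bond. O1-C6 rises to a double bond, which gives carbon dioxide its second carbonyl. C2 and C5 each bear one hydrogen. The ring carbon next to C2 bears the formyl group, and the ring carbon next to C5 bears the dimethylamino group. These two substituted carbons are bonded to each other, and their groups are the only ones on the ring beyond the bridge.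

The class is one in which one molecule becomes two; the level is B3LYP-D3(BJ)/def2-SVP in the gas phase, for geometries and harmonic frequencies too; for both reaction energies the reactant side's energy is taken off the product side's: a difference between the separate, relaxed molecules of the two sides. A correction of -3.5 kcal/mol leads from this step's reaction energy of -5.5 kcal/mol in electronic energy to -9.0 kcal/mol with zero-point energy. The correction is a change in zero-point energy, the energy that every vibration keeps even at absolute zero: one molecule ends as two, so some vibrations have turned into free motion, and the product side holds less zero-point energy. Over all 8,144 computed steps in which one molecule becomes two, whatever their class, none larger than 24 non-hydrogen atoms, -3.8 kcal/mol is the median correction, and from -5.0 kcal/mol to -2.4 kcal/mol lie four in five; without a class to go by, the estimate is the electronic reaction energy less 3.8 kcal/mol, give or take 1.4 kcal/mol. In this class by itself 384 steps are counted: a median correction of -3.6 kcal/mol, with four in five from -3.8 kcal/mol to -3.1 kcal/mol; this step's own correction lies inside that range. The reaction energy with zero-point energy of a further step of this class is estimated by its electronic reaction energy less 3.6 kcal/mol, the margin being 0.5 kcal/mol, as far as that range reaches from the median; neither margin says how accurate a reaction energy is at this level: each measures the spread of the correction. The coarser rule, worked on this step, gives -9.3 kcal/mol where the calculation has -9.0 kcal/mol: 0.3 kcal/mol apart, inside the coarser rule's margin of 1.4 kcal/mol. By the class's rule the estimate is -5.5 kcal/mol less 3.6 kcal/mol, or -9.1 kcal/mol: a gap of 0.1 kcal/mol to the computed -9.0 kcal/mol, inside that rule's margin of 0.5 kcal/mol; of the two the class's rule lands nearer.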